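In `COC(=O)[c:5]1c(=O)o[cH:2][cH:9][cH:3]1.C/[CH:4]=[CH:7]/C(F)(F)F>>COC(=O)[C@:5]12C(=O)O[C@H:2]([CH:9]=[CH:3]1)[C@@H:4](C)[C@@H:7]2C(F)(F)F`, C5-C7 and C2-C4 are the bonds that have to be made, and no pair of atoms bonded on the left side comes apart on the right. The step drawn here, read from left to right, is a Diels-Alder reaction of a 2-pyrone with an alkene. The left side holds two molecules. One is an unsaturated six-membered lactone whose ring runs from C5 through the carbonyl carbon, the ring oxygen, C2, C9 and C3 back to C5, with double bonds drawn at C5-C3 and C9-C2. These four carbons make up the diene. C5 carries a methyl ester group beside the ring carbonyl, C3 and C9 each carry one hydrogen, and C2 carries one hydrogen and the ring oxygen. The other molecule is a trans alkene: C4 carries a methyl group, C7 a trifluoromethyl group, and each carries one hydrogen. The right side is one bridged bicyclic lactone. C5-C7 joins the ester-bearing ring carbon to the carbon with the trifluoromethyl group, and C2-C4 joins the oxygen-bearing ring carbon to the carbon with the methyl group. C5-C3 drops to a single bond, C9-C2 drops to a single bond and C7-C4 drops to a single bond, while C3-C9 rises to a double bond. C5 and C2 are the bridgeheads, linked by three bridges of two atoms each: C3 and C9, the carbonyl carbon and the ring oxygen, and C7 and C4. C5 has four carbon neighbours, and C5, C2, C4 and C7 are stereocentres with their configurations as drawn. One set of geometries, optimised at B3LYP-D3(BJ)/def2-SVP, serves both levels; all energies are electronic energies in the gas phase; a reaction energy is the difference between the separate, relaxed molecules of the two sides. This step's reaction energy reads -26.7 kcal/mol at B3LYP-D3(BJ)/def2-SVP and -16.6 kcal/mol at B3LYP-D3(BJ)/def2-TZVP: the reaction energy shifts by +10.1 kcal/mol. Within the class, over 317 counted steps, the median shift is +7.0 kcal/mol and eight of ten fall between +6.2 kcal/mol and +8.4 kcal/mol; this step, one of those counted, lies over that span. For a further step in this class, the class's rule gives its reaction energy at B3LYP-D3(BJ)/def2-TZVP as the one at B3LYP-D3(BJ)/def2-SVP plus 7.0 kcal/mol, with a margin of 1.4 kcal/mol, that span's farthest reach from its median; the margin tells how well the one level can stand in for the other in this class, not how accurate either is. Worked on this step, -26.7 kcal/mol plus 7.0 kcal/mol makes -19.7 kcal/mol; the calculation at B3LYP-D3(BJ)/def2-TZVP has -16.6 kcal/mol, a gap of 3.1 kcal/mol, outside the margin. This step's reaction energy is better taken from ωB97M-V/def2-TZVP, which on the same geometries gives -30.8 kcal/mol.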